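`C[Si](C)(C)[C:5](=[CH:8]/[CH:6]=[CH2:3])/[CH:2]=[CH:4]\[CH3:1]`

Start with the drawing. The trimethylsilyl member is `C=C/C=C(\C=C/C)[Si](C)(C)C` and the ethyl member is `C=C/C=C(\C=C/C)CC`. Each has three double bonds along the chain C1, C4, C2, C5, C8, C6, C3, with a methyl end at C1 and a methylene end at C3. The reaction, drawn for the trimethylsilyl member, is `C[Si](C)(C)[C:5](=[CH:8]/[CH:6]=[CH2:3])/[CH:2]=[CH:4]\[CH3:1]>>C[Si](C)(C)[C:5](/[CH:8]=[CH:6]\[CH3:3])=[CH:2]/[CH:4]=[CH2:1]`. H1-C3 forms and H1-C1 breaks. Along the chain, C1-C4 rises to a double bond and C4-C2 drops to a single bond. C2-C5 rises to a double bond and C5-C8 drops to a single bond. C8-C6 rises to a double bond and C6-C3 drops to a single bond. Reactant and product are drawn as the same compound.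

The group that varies sits on C5, the middle of that chain. So it stands on neither carbon that trades H1, nor next to one: three bonds separate C5 from C1, and three separate it from C3.

From these structures, one would expect that neither group has much electronic say from C5. The forecaster reasoned that the size of the group would decide the matter. It thought that the trimethylsilyl group would press on the neighbouring arms of the chain in the reactant. It expected the twisted transition state to ease that pressure. The forecaster concluded that the trimethylsilyl member would have the lower barrier by some margin.

Unless something else is named, an energy here is an electronic energy at ωB97M-V/def2-TZVP on geometries from B3LYP-D3(BJ)/def2-SVP in the gas phase, and a barrier is counted from the reactant at its lowest located minimum. Now the barriers. The blind forecast that the trimethylsilyl member would have the lower barrier does not hold: the barrier in electronic energy above the reactant at its lowest located minimum at ωB97M-V/def2-TZVP//B3LYP-D3(BJ)/def2-SVP in the gas phase for the trimethylsilyl member, 29.7 kcal/mol, is higher than that for the ethyl member, 28.5 kcal/mol. Side by side, the barrier in electronic energy above the reactant at its lowest located minimum at ωB97M-V/def2-TZVP//B3LYP-D3(BJ)/def2-SVP in the gas phase of the trimethylsilyl member lies 1.2 kcal/mol above that of the ethyl member. On the size of the gap, the blind forecast of 1.5 kcal/mol for the gap by which the trimethylsilyl member would lie below the other, both barriers taken in electronic energy above the reactant at its lowest located minimum at ωB97M-V/def2-TZVP//B3LYP-D3(BJ)/def2-SVP in the gas phase, came out 2.7 kcal/mol too large.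

Next come the transition states and the two bonds to H1. The bond orders are of Wiberg's kind, in the IAO basis, at B3LYP-D3(BJ)/def2-SVP. For the carbons that trade H1, H1-C3 at the transition state of the trimethylsilyl member, 1.37 Å, and H1-C1, 1.38 Å, are about the same, and at the transition state of the trimethylsilyl member, H1-C1 and H1-C3 are about equally far along. Turning to the ethyl member, H1-C3 at the transition state of the ethyl member, 1.37 Å, and H1-C1, 1.38 Å, are about the same, and H1-C1 and H1-C3 are about equally far along at the transition state of the ethyl member. Across the pair, the two members are about the same in the H1-C3 distance, the H1-C1 distance, the mean share of their change in bond order that the two forming and breaking bonds have made and the synchronicity, all at the transition state. The transition state is central in both members.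

At the end of the step, the reaction energy in electronic energy between the separate, relaxed molecules of the two sides at ωB97M-V/def2-TZVP//B3LYP-D3(BJ)/def2-SVP in the gas phase for the ethyl member, 0.0 kcal/mol, and that for the trimethylsilyl member, 0.0 kcal/mol, are about the same. Finally, the barrier in electronic energy above the reactant at its lowest located minimum at B3LYP-D3(BJ)/def2-SVP in the gas phase for the ethyl member, 20.9 kcal/mol, is lower than that for the trimethylsilyl member, 22.0 kcal/mol.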